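Which bonds are made and broken in the step `FC(F)(F)[S@:8]([S:3][CH3:5])=[O:4]>>[CH2:5]=[S:3].FC(F)(F)[S:8][OH:4]`, and what sits at the reacting atoms? The step drawn here, read from left to right, is a syn elimination of a thiosulfinate over five centres, giving a thiocarbonyl compound and a sulfenic acid. The H5-O4 bond forms, while H5-C5 and S3-S8 break; C5-S3 rises to a double bond and S8-O4 drops to a single bond. In the reactant `[CH3:5][S:3][S@:8](=[O:4])C(F)(F)F`, S8 carries the trifluoromethyl group, the doubly bonded O4 and S3, and it is drawn as a stereocentre with a set configuration. S3 joins S8 to the methyl group, whose carbon is C5, and C5 bears H5 and two further hydrogens. The thiocarbonyl compound `[CH2:5]=[S:3]` has two hydrogens on C5. The sulfenic acid `[OH:4][S:8]C(F)(F)F` has S8 bound to the trifluoromethyl group and O4. At the saddle point the reacting atoms H5, C5, S3, S8 and O4 form a ring of five atoms. Every barrier here is an electronic energy at B3LYP-D3(BJ)/def2-SVP; the structures are the gas-phase ones throughout, and a solvent model is laid on them in single-point calculations; every barrier is taken from the reactant at its lowest located minimum. From a conductor-like polarizable continuum model of acetonitrile to the SMD (solvation model based on density) continuum model of acetonitrile this step's barrier goes from 19.0 kcal/mol to 18.6 kcal/mol: the change of model shifts the barrier by -0.4 kcal/mol. Looking at all 89 counted steps of this class, a median shift of -0.5 kcal/mol is found, and a span of -0.7 kcal/mol to -0.3 kcal/mol for eight of ten; this step is one of the counted; it lies within that span. For a further step that belongs to this class, take 0.5 kcal/mol off its barrier in the conductor-like model of acetonitrile to estimate the one in the SMD model of acetonitrile; that estimate has a margin of 0.2 kcal/mol, the span's greatest distance from the median; the margin is on the shift alone, not on how true either model is. For the step at hand, 19.0 kcal/mol less 0.5 kcal/mol gives 18.5 kcal/mol, while the SMD model of acetonitrile gives 18.6 kcal/mol, a distance of 0.1 kcal/mol, inside the margin; the barrier in the conductor-like model of acetonitrile, left as it is, lies 0.4 kcal/mol from the value computed in the SMD model of acetonitrile. Oxidised sulfur needs a larger basis than def2-SVP. On the same geometries the more reliable ωB97M-V/def2-TZVP puts this step's gas-phase barrier 11.5 kcal/mol higher than B3LYP-D3(BJ)/def2-SVP does.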